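`Cn1[c:2]([n:7]n(c1=O)-c1ccc(F)cc1)[C:6](=[O:5])[NH:1][c:3]1c(O)c(ccc1)C(=O)N(C)C`

I start at the dimethylamide end. Its carbonyl carbon sits on a benzene ring. The neighbouring ring carbon carries a hydroxyl. The carbon after that is C3. C3 bonds to N1, and N1 holds H1. N1 bonds to C6, the amide carbon, and C6 carries O5. C6 also bonds to C2 of a triazolone ring. That ring has N7 on one side of C2 and a methyl-bearing nitrogen on the other. A fluorophenyl group sits on the ring nitrogen beside N7. The moving part is C6-N1. The motion is a turn about the carbon-nitrogen bond in an N-aryl amide. I keep my eye on the atoms at each end of that bond. OrbMol v2 (a neural network potential) produced both energies and geometries. First comes a blind forecast.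

Given the drawing, the kind of step and a note on the starting form, and no number, the forecaster began with the start, where N1-H1 pointed toward N7 and the phenolic oxygen and gained two weak stabilising contacts. Turning about C6-N1, the forecaster reasoned, broke the donation of the nitrogen lone pair into the carbonyl, and the aryl ring, already competing for that lone pair, brought the barrier down relative to an alkyl amide. The electron-poor triazolone made the carbonyl more demanding, and the contacts lost at the transition state added a little, which placed the barrier somewhat above that of a simple anilide. At the end, the forecaster pictured H1 beside O5 and the aryl ring pushed against the triazolone and its methyl group, forced out of plane with its conjugation lost. A new hydroxyl contact to the triazolone or O5 seemed to recover only part of that cost, which left the end above the start. At the saddle point, the forecaster saw the nitrogen pyramidalising and the axis stretching into essentially a single bond.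

Now the calculation. Energies are gas-phase electronic energy, counted from the first minimum. I get a climb of 20.2 kcal/mol to the saddle point. The barrier is that of one initial conformer. On the barrier the forecaster gave 17.0 kcal/mol, which is 3.2 kcal/mol too low. The path also holds a return barrier of 13.8 kcal/mol. Counted from the start, the final form is 6.4 kcal/mol higher. The guess for the end minus the start, 6.5 kcal/mol, came out 0.1 kcal/mol too high. OrbMol v2 approximates ωB97M-V/def2-TZVPD. Now I turn to the geometry. C6-N1 passes from 1.35 Å at the start to 1.43 Å in the transition state and to 1.36 Å at the end. The forecast of 1.43 Å for the axis at the saddle point met the computed value. C6-C2 goes from 1.49 Å at the start to 1.48 Å at the transition state and to 1.49 Å at the end. Where does H1 go? The distance H1···N7 passes from 2.3 Å at the start to 3.4 Å at the transition state and to 3.8 Å at the end. C3 and H1 trade places: C3 is on the side of O5 at the start, H1 at the end. At the start the torsion O5-C6-N1-H1 is about 180°, at the saddle point 67°, at the end about 15°. The dihedral angle O5-C6-N1-C3 goes from about 0° through -63° at the saddle to about -175°. At the transition state C3 and H1 straddle the carbonyl plane and lean toward O5. The angle sum at N1 is 360° at the start, about 340° at the transition state and 359° at the end. A turn about C3-N1 comes with the motion. The tilt about C6-C2, counted from flat, moves from about 0° through about 5° in the transition structure to about 30°. I add one last note. Just one of the two paths over the top was computed.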